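`CC[C:6]#[N+:1][N-:7]C.C[C:9](C1CC1)=[CH2:4]`

Five atoms make up the ring in which the bonds change: C6, N1 and N7 of one partner, C4 and C9 of the other. The step as drawn is `CC[C:6]#[N+:1][N-:7]C.C[C:9](C1CC1)=[CH2:4]>>CC[C:6]1=[N:1][N:7](C)[C@@:9](C)(C2CC2)[CH2:4]1`. The step drawn here, read from left to right, is a 1,3-dipolar cycloaddition of a nitrile imine to an alkene. In `CC[C:6]#[N+:1][N-:7]C`, the chain of three atoms runs from C6 through N1 to N7. C6 carries an ethyl group and is triple-bonded to N1, which bears a formal positive charge, and N7 bears a formal negative charge and a methyl group. In `[CH2:4]=[C:9](C)C1CC1`, C4 is the methylene end of the double bond, and C9, the other end, carries a methyl group and a cyclopropyl group. The drawing joins C4 to C6 and C9 to N7, so two bonds form, C6-C4 and N7-C9, and a ring closes. C4-C9 drops to a single bond, and C6-N1 is drawn double in `CC[C:6]1=[N:1][N:7](C)[C@@:9](C)(C2CC2)[CH2:4]1`, where the formal charges are gone. In that structure, C9 is a stereocentre bearing N7, C4, the methyl group and the cyclopropyl group, and C4 is a ring methylene between C6 and C9. The ethyl group stays on C6 and the methyl group stays on N7, and the cyclopropyl ring of three carbons is drawn intact.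

Energies enter from here on: unless the sentence names something else, read every energy as electronic energy at B3LYP-D3(BJ)/def2-SVP in the gas phase and every barrier as measured from the complex of the two partners. For the bonds, bond orders are Wiberg bond orders in the IAO basis. In the calculation, the pairs of atoms to look at are C6 with C4 and N7 with C9: at 3% of the stretch of the path in which the bonds change, the electronic energy at B3LYP-D3(BJ)/def2-SVP in the gas phase is 4.0 kcal/mol above the complex of the two partners, with C6-C4 at 2.67 Å (bond order 0.06), N7-C9 at 2.77 Å (0.05). Where does the transition state lie? The transition state comes at 30% of the stretch of the path in which the bonds change. How high is the barrier there? The path's own profile has a barrier of 6.9 kcal/mol in electronic energy above the complex of the two partners at B3LYP-D3(BJ)/def2-SVP in the gas phase. Beside it stands a barrier of 9.6 kcal/mol in electronic energy above the complex of the two partners at ωB97M-V/def2-TZVP//B3LYP-D3(BJ)/def2-SVP in the gas phase. How far have the two forming bonds come at that point? Early or late is judged here by the bond orders: on average the two forming bonds have come 21% of their way at the transition state (early under 40%, late over 60%), which makes it early; the place on the way, in per cent of the stretch, is a second measure. Along the path the bonds change in one stage. What stands at C6-C4 and N7-C9 on the far side of the transition state? At 51% of the stretch of the path in which the bonds change, the electronic energy at B3LYP-D3(BJ)/def2-SVP in the gas phase is 0.5 kcal/mol above the complex of the two partners, with C6-C4 at 2.01 Å (bond order 0.60), N7-C9 at 2.29 Å (0.41). The point at 51% of that stretch is not the path's end: its energy stands 59.8 kcal/mol above the minimum at the product end of the path. The step has a reaction energy that comes to -59.3 kcal/mol in electronic energy between the minima at the two ends of the path at B3LYP-D3(BJ)/def2-SVP in the gas phase.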